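`O=[C:5]=[CH:8]Cl.COC(=O)[CH:1]=[O:6]>>COC(=O)[C@@H:1]1[C@@H:8](Cl)[C:5](=O)[O:6]1`

`O=[C:5]=[CH:8]F.COC(=O)[CH:1]=[O:6]>>COC(=O)[C@@H:1]1[C@@H:8](F)[C:5](=O)[O:6]1`

Each of the two reactions drawn here, read from left to right, is a [2+2] cycloaddition of a ketene with a carbonyl compound to a beta-lactone.

Same in both reactions: the aldehyde partner and the set of reacting atoms. That partner is the methyl ester of glyoxylic acid: C1 carries one hydrogen and the ester group, and it is double-bonded to O6. Each ketene has C5 in the middle, double-bonded to C8 and to its own oxygen, and C8 carries one hydrogen and a halogen.

Bond changes, the same for both members: two bonds form, C8-C1 and C5-O6. No bond breaks as drawn. C8-C5 drops to a single bond, and C1-O6 drops to a single bond. The oxygen on C5 keeps its double bond, and the ester group has no bond that changes.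

The one group that differs is the halogen: chlorine in the chloro member, fluorine in the fluoro member. It sits directly on C8, a reacting atom, the one that gains the new bond to C1.

Each product is a four-membered lactone. Its ring runs C1, C8, C5, O6, with C5 as the carbonyl carbon, and C1 and C8 are both drawn as stereocentres. The chloro member ends with chlorine on that ring, the fluoro member with fluorine.

Electronic energy and the level B3LYP-D3(BJ)/def2-SVP hold for every barrier here; a barrier means, for both members, the height above the separated molecules; no lower barrier is named where the two lie within 1.0 kcal/mol; no structure is optimised anew in the solvent model: the geometries are the gas-phase ones.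

The chloro member comes to a barrier of 11.2 kcal/mol in the gas phase, the fluoro member to one of 6.1 kcal/mol, a gap of 5.1 kcal/mol with the fluoro member as the lower.

In a conductor-like polarizable continuum model of toluene, the chloro member has a barrier of 12.0 kcal/mol and the fluoro member one of 7.1 kcal/mol; between the two lies a gap of 4.9 kcal/mol, the fluoro member being the lower.

Going from the gas phase to the conductor-like model of toluene, the barrier of the chloro member moves by +0.8 kcal/mol, that of the fluoro member by +1.0 kcal/mol: the gap (the fluoro member's barrier less the chloro member's) goes from -5.1 kcal/mol to -4.9 kcal/mol and so moves by 0.2 kcal/mol.

Across 458 counted pairs of 356 reactions in this class, the median size of a barrier's move is 0.5 kcal/mol, that of a gap's move 0.3 kcal/mol; 0.7 kcal/mol or less holds for eight of ten gaps; 335 of the pairs have a gap that is called in the gas phase: in the conductor-like model of toluene the order is kept in 318 of these, turned round in none and too close to call in 17; the count holds this pair too.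

With a further pair of the class in view, the gap in the conductor-like model of toluene is usually found within 0.7 kcal/mol of the gap in the gas phase; against a gap's 0.3 kcal/mol, a barrier's own median move is 0.5 kcal/mol: more, but not twice as much; what is counted is how the change of medium carries through a pair, not the error of the continuum model.

The gap of this pair moves by 0.2 kcal/mol, which lies within the 0.7 kcal/mol of eight in ten; the pair's order holds: the fluoro member has the lower barrier in the gas phase and in the conductor-like model of toluene.

How often such an estimate holds was counted on some computed cases of the class; for further cases it may hold less often.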